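Question: for the addition of a three-atom dipole across the terminal double bond of an allyl group, how high is the barrier, how long are the two forming bonds at the saddle point, and where on the path does that saddle point lie?

The forecaster could see the drawn structures, the list of bonds that change, and the level and medium for which an answer was wanted. It could see nothing of the calculation itself. The whole reaction is `[CH:3]#[N+:9][O-:7].O=C1C=CC(=O)N1C[CH:4]=[CH2:2]>>O=C1C=CC(=O)N1C[C@@H:4]1[O:7][N:9]=[CH:3][CH2:2]1`. To fix the names, partner A is `[CH:3]#[N+:9][O-:7]`, which bears C3, O7 and N9, and partner B is `[CH2:2]=[CH:4]CN1C(=O)C=CC1=O`, which bears C2 and C4. As drawn, partner A is a chain of three heavy atoms, with C3 at one end, the formally positive N9 in the middle and the formally negative O7 at the other end. Partner B carries a five-membered imide ring whose nitrogen is joined through a methylene group to the double bond C2-C4. C2 is the terminal methylene end, and C4 is the inner carbon, the one bonded to that methylene group. The bond C3-C2 forms and the bond O7-C4 forms, so a new ring closes in the product `O=C1C=CC(=O)N1C[C@H:4]1[CH2:2][CH:3]=[N:9][O:7]1`. In the drawings the triple bond C3-N9 drops to a double bond, and C2-C4 drops to a single bond.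

The forecaster reasoned that the methylene spacer should keep the imide ring out of conjugation with the reacting double bond. To the forecaster the alkene was therefore an ordinary terminal one, and the ring would act only as a mild perturbation. It mistook the carbon end of the dipole for the more nucleophilic terminus, which in a nitrile oxide is the oxygen, and reasoned that the terminal alkene carbon should be the more accessible one. The carbon-carbon contact was therefore expected to be noticeably shorter at the saddle point than the carbon-oxygen contact. For the barrier, the forecaster argued that a small dipole and the lack of a strong electronic bias should keep the value from either extreme. The forecaster pictured both forming bonds as still long, with the two partners expected to keep much of their unsaturation. It concluded that the saddle point should lie early, as would suit a strongly exothermic ring closure.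

Now the calculation, beginning with geometry. At the saddle point the reacting atoms form a ring of five atoms, and the path runs in one stage. The optimised structure has a C3-C2 distance of 2.15 Å at the transition state. On this carbon-carbon contact, the forecast of 2.20 Å for C3-C2 came out 0.05 Å too long, which counts as a hit. The other closing contact appears as an O7-C4 distance of 2.45 Å. The forecast of 2.42 Å for O7-C4 came out 0.03 Å too short, which counts as a hit. For scale, the finished ring has a C3-C2 distance of 1.51 Å at the product end of the path and an O7-C4 distance of 1.45 Å.

How far have the bonds changed at that point? A convention comes in here: charges are IAO charges and bond orders are Wiberg bond orders in the IAO basis, at B3LYP-D3(BJ)/def2-SVP. By this count C3-C2 has made 33% of its change in bond order at the transition state, and O7-C4 has made 22% of its change in bond order. The alkene bond and the dipole's carbon-nitrogen bond can be read the same way: the saddle point shows a bond order of 1.65 for C2-C4 and a bond order of 2.15 for C3-N9. Over both new bonds, on average the two forming bonds stand at 27% of their change in bond order. As to the position of the saddle point on the path, the blind forecast that the transition state would be early holds: the transition state is early.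

The energies come next, and they too need a convention: unless something else is named, an energy here is an electronic energy at ωB97M-V/def2-TZVP on geometries from B3LYP-D3(BJ)/def2-SVP in the gas phase, and a barrier is counted from the separated molecules. Across the whole step the computed change is a -51.8 kcal/mol reaction energy in electronic energy between the separate, relaxed molecules of the two sides at ωB97M-V/def2-TZVP//B3LYP-D3(BJ)/def2-SVP in the gas phase. The height of the saddle point was evaluated with several functionals on one set of geometries. One of them yields a barrier in electronic energy above the separated molecules at B3LYP-D3(BJ)/def2-SVP in the gas phase that comes to 7.1 kcal/mol. Another yields a barrier in electronic energy above the separated molecules at M06-2X/def2-TZVP//B3LYP-D3(BJ)/def2-SVP in the gas phase that comes to 14.7 kcal/mol. The level that the question asked about has a barrier in electronic energy above the separated molecules at ωB97M-V/def2-TZVP//B3LYP-D3(BJ)/def2-SVP in the gas phase that comes to 12.4 kcal/mol. Regarding that height, the blind forecast of 13.0 kcal/mol for the barrier in electronic energy above the separated molecules at ωB97M-V/def2-TZVP//B3LYP-D3(BJ)/def2-SVP in the gas phase came out 0.6 kcal/mol too high, which counts as a hit.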